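`COC(=O)[C:6]#[N+:3][N-:5]C.C[C:2]#[C:8]C(F)(F)F`

Two molecules stand on the left. In one, C6 carries the ester group and is joined by a triple bond to N3, which bears the formal plus charge. N3 stands between C6 and N5 and carries no further group. N5 bears the formal minus charge and a methyl group. In the other molecule, C2 and C8 are the two ends of a triple bond: C2 carries a methyl group and C8 carries the trifluoromethyl group. Drawn with labels, the step is `COC(=O)[C:6]#[N+:3][N-:5]C.C[C:2]#[C:8]C(F)(F)F>>COC(=O)[c:6]1[n:3][n:5](C)[c:8](C(F)(F)F)[c:2]1C`.

The step drawn here, read from left to right, is a 1,3-dipolar cycloaddition of a nitrile imine to an alkyne.

Two bonds form. C6-C2 joins the carbon with the ester group to the carbon with the methyl group, and N5-C8 joins the nitrogen with the methyl group to the carbon with the trifluoromethyl group. The right side of the arrow has a ring of five atoms, running C6, N3, N5, C8, C2 and back to C6. C6-N3, N3-N5 and C2-C8 stand on both sides of the arrow, and on the right they are bonds of that ring. Each group stays on the atom that carries it on the left. In the ring, the ester group on C6 stands next to C2 with its methyl group, and the methyl group on N5 stands next to C8 with the trifluoromethyl group.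

From here on, unless something else is named, an energy here is an electronic energy at B3LYP-D3(BJ)/def2-SVP in the gas phase and a barrier is counted from the complex of the two partners. Likewise, the charges are IAO charges and the bond orders are of Wiberg's kind, in the IAO basis. The atoms to look at are C6 with C2, and N5 with C8. What do C6-C2 and N5-C8 measure near the start of the stretch in which they change? Once 1% of the stretch of the path in which the bonds change lies behind, the electronic energy at B3LYP-D3(BJ)/def2-SVP in the gas phase has come to 7.2 kcal/mol above the complex of the two partners; C6-C2 measures 2.65 Å (bond order 0.07), N5-C8 measures 2.58 Å (0.06).

Where along that stretch does the transition state lie? The transition state is reached at 23% of the stretch of the path in which the bonds change.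

And how high does it stand? This climb comes out as a barrier of 9.8 kcal/mol above the complex of the two partners, in electronic energy at B3LYP-D3(BJ)/def2-SVP in the gas phase. Beside it stands a barrier of 10.9 kcal/mol above the complex of the two partners, in electronic energy at ωB97M-V/def2-TZVP//B3LYP-D3(BJ)/def2-SVP in the gas phase.

How far have the two forming bonds come at the transition state? At the transition state the two forming bonds stand, on average, at 15% of their change in bond order; under 40% counts as early and over 60% as late, so it is early; the per cent of the stretch measures something else, the place on the way. The path runs in one stage.

What do C6-C2 and N5-C8 measure at the middle of the stretch? Once 50% of the stretch of the path in which the bonds change lies behind, the electronic energy at B3LYP-D3(BJ)/def2-SVP in the gas phase has come to 1.8 kcal/mol below the complex of the two partners; C6-C2 measures 1.97 Å (bond order 0.64), N5-C8 measures 2.12 Å (0.49).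

At 50% of that stretch the path is not yet at its end: the energy there lies 104.5 kcal/mol above the minimum at the product end of the path. The whole step has a reaction energy of -106.3 kcal/mol between the minima at the two ends of the path, in electronic energy at B3LYP-D3(BJ)/def2-SVP in the gas phase.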